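`CC(=O)c1ccc([CH2:4][CH2:7][O:8][C:5](C)=[O:2])cc1`

The aryl ring, with an acetyl group in the para position, sits on C4, and C4 also carries H4. Next to C4 stands the methylene carbon C7, which bears O8 of the acetate group. The acetate carbon C5 is joined to O8 and carries the carbonyl oxygen O2 as well as a methyl group. The step as drawn is `CC(=O)c1ccc([CH2:4][CH2:7][O:8][C:5](C)=[O:2])cc1>>C[C:5]([OH:2])=[O:8].CC(=O)c1ccc([CH:4]=[CH2:7])cc1`. The step drawn here, read from left to right, is an ester pyrolysis (syn elimination of an acid from a carboxylic or carbonic ester). On the right, `C[C:5]([OH:2])=[O:8]` carries the former H4 on O2, and `CC(=O)c1ccc([CH:4]=[CH2:7])cc1` has C4 and C7 joined by a double bond. H4-O2 forms; H4-C4 and C7-O8 break. C4-C7 rises to a double bond, O8-C5 rises to a double bond, and C5-O2 drops to a single bond. At the transition state the reacting atoms form a ring of six atoms.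

The forecaster reasoned that C4 should take on carbanion-like character with the departure of H4 toward O2. The forecaster thought that the aryl ring should stabilise this charge and that the para acetyl group should accept it through the ring. The forecaster expected a barrier lowered by the aryl substituent relative to a simple alkyl acetate. The forecaster reasoned that the breaking of H4-C4 should lead the forming of H4-O2. A central transition state was expected. The forecaster also expected a single stage through one transition state.

Energies are given in electronic energy at B3LYP-D3(BJ)/def2-SVP in the gas phase and a barrier is counted from the minimum at the reactant end of the path, unless something else is named. Bond orders are Wiberg bond orders in the IAO basis. For H4 and O8, 27% of the way along the stretch of the path in which the bonds change, the electronic energy at B3LYP-D3(BJ)/def2-SVP in the gas phase lies 29.0 kcal/mol above the minimum at the reactant end of the path; H4-O2 measures 1.58 Å (bond order 0.11), H4-C4 measures 1.11 Å (0.76), C7-O8 measures 1.72 Å (0.77).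

Where does the transition state lie? The transition state is reached at 47% of the stretch of the path in which the bonds change. The blind forecast that the transition state would be central holds: early or late is judged here by the bond orders: on average the three forming and breaking bonds have come 54% of their way at the transition state (early under 40%, late over 60%), which makes it central; the place on the way, in per cent of the stretch, is a second measure.

How high is the barrier? The calculation arrives at a barrier that comes to 47.0 kcal/mol in electronic energy above the minimum at the reactant end of the path at ωB97M-V/def2-TZVP//B3LYP-D3(BJ)/def2-SVP in the gas phase. Beside it stands a barrier that comes to 42.9 kcal/mol in electronic energy above the minimum at the reactant end of the path at B3LYP-D3(BJ)/def2-SVP in the gas phase. The blind forecast of 41.0 kcal/mol for the barrier in electronic energy above the minimum at the reactant end of the path at B3LYP-D3(BJ)/def2-SVP in the gas phase turned out 1.9 kcal/mol too low, which counts as a hit.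

Do the bonds change together or one after the other? Along the path H4-O2 and C7-O8 change together. For the two bonds at H4, H4-C4 has made half of its change by 44% of the stretch of the path in which the bonds change, and H4-O2 has made half of its change by 46% of that stretch. Turning to the sequence, the blind forecast that H4-C4 would change before H4-O2 along the path stays open: the calculation does not settle it. The forecast that the path would run in one stage holds: along the path the bonds change in one stage.

On the descent, the bonds to read are H4-O2, H4-C4 and C7-O8: 75% of the way along the stretch of the path in which the bonds change, the electronic energy at B3LYP-D3(BJ)/def2-SVP in the gas phase lies 30.7 kcal/mol above the minimum at the reactant end of the path; H4-O2 measures 0.99 Å (bond order 0.74), H4-C4 measures 1.78 Å (0.09), C7-O8 measures 2.05 Å (0.16). The point at 75% of that stretch is not the path's end: its energy stands 22.6 kcal/mol above the minimum at the product end of the path. The step has a reaction energy of 8.1 kcal/mol in electronic energy between the minima at the two ends of the path at B3LYP-D3(BJ)/def2-SVP in the gas phase.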